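In `C/[N:3]=[N+:2](\C)[N-:6]C` three nitrogen atoms form a chain, and each of them carries a methyl group. N3 stands at one end of the chain and is drawn with a double bond to N2. N2 is the central atom and bears the formal positive charge. N6 stands at the other end and bears the formal negative charge. The partner `N#CC[C:9]#[CH:5]` has its triple bond between C5 and C9. C5 is the terminal carbon and carries one hydrogen. C9 carries a methylene group, and that methylene group carries the cyano group, so one methylene group separates the cyano group from C9. The reaction as drawn is `C/[N:3]=[N+:2](\C)[N-:6]C.N#CC[C:9]#[CH:5]>>C[N:3]1[N:2](C)[N:6](C)[C:9](CC#N)=[CH:5]1`. As drawn, from left to right, this step is a 1,3-dipolar cycloaddition of an azimine to an alkyne. Two bonds form, N3-C5 and N6-C9. N3 thus meets the terminal carbon, and N6 meets the carbon that bears the methylene group. The product `C[N:3]1[CH:5]=[C:9](CC#N)[N:6](C)[N:2]1C` holds a ring of five atoms. Read around that ring, the atoms are N3, N2, N6, C9 and C5, and all three nitrogen atoms keep their methyl groups. N3-N2 drops to a single bond. C5-C9 is drawn as a double bond in the product, and the drawing of the product carries no formal charge.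

For the path between these structures, energies are given in electronic energy at B3LYP-D3(BJ)/def2-SVP in the gas phase and a barrier is counted from the complex of the two partners, unless something else is named. In the same way, by bond order is meant the Wiberg bond order in the IAO basis, by charge the IAO charge. The atoms to look at are N3 with C5 and N6 with C9. At 3% of the stretch of the path in which the bonds change, the electronic energy at B3LYP-D3(BJ)/def2-SVP in the gas phase is 10.3 kcal/mol above the complex of the two partners, with N3-C5 at 2.52 Å (bond order 0.07), N6-C9 at 2.62 Å (0.06). Where does the transition state lie? The transition state lies at 42% of the stretch of the path in which the bonds change. For this saddle point the calculation gives a barrier that comes to 21.2 kcal/mol above the complex of the two partners, in electronic energy at B3LYP-D3(BJ)/def2-SVP in the gas phase. Beside it stands a barrier that comes to 23.2 kcal/mol above the complex of the two partners, in electronic energy at ωB97M-V/def2-TZVP//B3LYP-D3(BJ)/def2-SVP in the gas phase. How far have the two forming bonds come at the transition state? At the transition state the two forming bonds stand, on average, at 33% of their change in bond order; under 40% counts as early and over 60% as late, so it is early; the per cent of the stretch measures something else, the place on the way. Do N3-C5 and N6-C9 change together or one after the other? Along the path N6-C9 and N3-C5 change together. Taking each bond by itself, N3-C5 reaches half of its change at 55% of the stretch of the path in which the bonds change, and N6-C9 reaches half of its change at 55% of that stretch. The path runs in one stage.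

Beyond the saddle point, the atoms to look at are once more N3 with C5 and N6 with C9. At 96% of the stretch of the path in which the bonds change, the electronic energy at B3LYP-D3(BJ)/def2-SVP in the gas phase is 28.1 kcal/mol below the complex of the two partners, with N3-C5 at 1.51 Å (bond order 1.04), N6-C9 at 1.55 Å (0.93). The point at 96% of that stretch is not the path's end: its energy stands 13.1 kcal/mol above the minimum at the product end of the path. The calculation gives a reaction energy that comes to -41.2 kcal/mol between the minima at the two ends of the path, in electronic energy at B3LYP-D3(BJ)/def2-SVP in the gas phase.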